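`C/[CH:3]=[CH:6]/[CH2:2][O:8]/[CH:7]=[CH:5]/C(=O)C(F)(F)F>>C[C@@H:3]([CH:6]=[CH2:2])[C@@H:5](C(=O)C(F)(F)F)[CH:7]=[O:8]`

`C/[CH:3]=[CH:6]/[CH2:2][O:8]/[CH:7]=[CH:5]/C1CC1>>C[C@@H:3]([CH:6]=[CH2:2])[C@@H:5](C1CC1)[CH:7]=[O:8]`

Read from left to right, both reactions drawn here are of one class: each is a Claisen-type [3,3]-sigmatropic rearrangement of an allyl vinyl or allyl aryl ether, sulfide or amine.

The two structures differ at one position: the group on C5 is a trifluoroacetyl group in the trifluoroacetyl member and a cyclopropyl group in the cyclopropyl member. The trifluoroacetyl group joins C5 through a carbonyl carbon whose other neighbour is a carbon bearing three fluorine atoms; the cyclopropyl group is a ring of three carbon atoms, joined to C5 through one of them. The rest of the two reactants is the same. Each is an ether with O8 as its oxygen. On one side of O8 stands a vinyl unit with its double bond between C7 and C5; on the other stands an allyl unit, attached through C2, with its double bond between C6 and C3 and a methyl group on C3. In both reactions C5-C3 forms and O8-C2 breaks. C7-O8 and C2-C6 each rise to a double bond, while C5-C7 and C6-C3 each drop to a single bond. The varied group therefore sits directly on an atom that gains a bond. Each product is an aldehyde, with C7 as its carbonyl carbon and O8 as its oxygen. C3 carries the methyl group and a vinyl group made of C6 and C2. In the product of the trifluoroacetyl member, C5 stands between two carbonyl groups; in that of the cyclopropyl member, C5 stands between the aldehyde group and the three-carbon ring.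

One set of geometries, from B3LYP-D3(BJ)/def2-SVP, serves both levels; either member's barrier starts from the reactant at its lowest located minimum; which barrier is the lower is said only for gaps over 1.0 kcal/mol; the numbers compared are electronic energies in the gas phase. The barriers at M06-2X/def2-TZVP are 35.3 kcal/mol for the trifluoroacetyl member and 31.7 kcal/mol for the cyclopropyl member; the cyclopropyl member's is the lower by 3.6 kcal/mol. At ωB97M-V/def2-TZVP one finds a barrier of 33.8 kcal/mol for the trifluoroacetyl member and of 30.9 kcal/mol for the cyclopropyl member: the cyclopropyl member has the lower barrier, by 2.9 kcal/mol. Going from M06-2X/def2-TZVP to ωB97M-V/def2-TZVP, the barrier of the trifluoroacetyl member moves by -1.5 kcal/mol, that of the cyclopropyl member by -0.8 kcal/mol; the gap between the two, counted as the cyclopropyl member's barrier less the trifluoroacetyl member's, changes from -3.6 kcal/mol to -2.9 kcal/mol, by 0.7 kcal/mol. Taking the counted pairs of the class together, 1,459 pairs of 1,490 reactions, a barrier's move has a median size of 1.2 kcal/mol, a gap's move one of 0.2 kcal/mol, and eight of ten gaps move by no more than 0.4 kcal/mol; among the 820 pairs with a called gap at M06-2X/def2-TZVP the order is the same at ωB97M-V/def2-TZVP for 753, the other way round for none and too close to call for 67; the count takes in this pair too. As for a further pair of this class, the estimate of the gap at ωB97M-V/def2-TZVP is the gap at M06-2X/def2-TZVP, to within 0.4 kcal/mol in eight cases of ten; a single barrier is another matter: its median move, 1.2 kcal/mol, is at least twice the gap's, 0.2 kcal/mol; the 0.4 kcal/mol comes from the spread of the gaps' moves and says nothing of the error of either level. This pair's gap moves by 0.7 kcal/mol, beyond the allowance of 0.4 kcal/mol; the order of the two holds, with the cyclopropyl member the lower at M06-2X/def2-TZVP as at ωB97M-V/def2-TZVP.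

How often such an estimate holds was counted on some computed cases of the class; for further cases it may hold less often.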